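Bonds to make and break, by label, in `C/[CH:7]=[CH:8]\N.[H]/N=[C:6](\C)[NH2:9]>>[H]/N=[C:6](\C)[CH:8](N)[CH:7](C)[NH2:9]`: C6-C8, N9-C7, C6-N9 and C8-C7. A class here gathers steps in which the same bonds change; in this step a carbon-carbon bond forms, a carbon-nitrogen bond forms, a carbon-nitrogen bond breaks and a carbon-carbon double bond becomes a single bond; its fellow members are steps that start from two molecules, from a public data set, recomputed here. Of a structure only the changing bonds, and which of them have an atom in common, decide on membership; 10 non-hydrogen atoms is the largest member's size. One partner is an enamine, a three-carbon chain with its double bond between C7 and C8. C7 carries a methyl group and a hydrogen, C8 an amino group and a hydrogen, and the methyl and amino groups stand cis across the double bond as drawn. The other partner is acetamidine: C6 carries a methyl group, a doubly bonded imine nitrogen with its hydrogen, and N9, an amino nitrogen with two hydrogens. C6-C8 and N9-C7 form, C6-N9 breaks, and C8-C7 drops to a single bond. At the saddle point C6, C8, C7 and N9 make up a ring of four atoms. The product is an open chain: C6, still an imine carbon, bears C8 where it bore N9; C8 now bears C6 along with its amino group; C7 now bears N9 as an amino group along with its methyl group. C8 and C7 are stereocentres with no configuration drawn. Electronic energies in the gas phase, barriers from the separated molecules; both levels on geometries from B3LYP-D3(BJ)/def2-SVP. From B3LYP/def2-SVP to B3LYP-D3(BJ)/def2-SVP this step's barrier goes from 62.1 kcal/mol to 54.8 kcal/mol: by -7.3 kcal/mol. Of its class 217 steps are computed alike: for them that move has a median of -7.1 kcal/mol, and eight of ten lie between -9.3 kcal/mol and -5.9 kcal/mol: this step lies inside that span. What to allow for on a next step of this class computed alike: 2.2 kcal/mol around the barrier at B3LYP/def2-SVP with the class's median added, as in eight of ten or more of these steps. Taken as it is, this step's barrier at B3LYP/def2-SVP misses the one at B3LYP-D3(BJ)/def2-SVP by 7.3 kcal/mol; the sum with the median, 55.0 kcal/mol, is 0.2 kcal/mol off, within the allowance. This step is itself among the 217 steps counted.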